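Before any number existed, the forecaster had only the drawn step, with the level and the medium beside it: `CC[N:4](/[CH:3]=[N:8]/c1ccco1)[C:9](C)=O>>CC/[N:4]=[CH:3]/[N:8](c1ccco1)[C:9](C)=O`. No energy, length or bond order of the calculation was in its view.

As drawn, from left to right, this step is a 1,3-shift of an acyl group between the two nitrogens of an amidine.

What do the structures themselves say? C9 is the acetyl carbon. On the left it is bonded to N4, which also carries the ethyl group. On the right it is bonded to N8, which also carries the furan ring. C3 joins the two nitrogens. C9-N4 breaks and C9-N8 forms. N4-C3 rises to a double bond, and C3-N8 drops to a single bond.

What could be reasoned from that alone? The forecaster pictured C9 partly bound to both nitrogens at the saddle point. It reasoned that N8 would have to attack a carbonyl carbon damped by its amide partner N4. The forecaster reasoned that the furan ring should weaken N8 as a nucleophile, and that this should push the barrier up. The forecaster thought the step should lie near thermoneutral. It expected such a step to pass through a nearly symmetric transition state. The forecaster expected both partial bonds to be stretched, with the forming bond slightly shorter because a weak nucleophile would have to approach closer. The forecaster concluded that the saddle point would be central, and it guessed a figure for the barrier and a length for each of C9-N8 and C9-N4.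

What stands between the two structures? The calculation locates a saddle point with a single imaginary frequency of 338i cm-1.

How stretched is the bond being lost? Along the path it shows a C9-N4 distance of 1.41 Å at the reactant end of the path and then a C9-N4 distance of 1.86 Å at the transition state. The forecast of 1.88 Å for C9-N4 is 0.02 Å longer than the calculated value and counts as a hit.

And the new bond? The path ends with a C9-N8 distance of 1.43 Å at the product end of the path, and the saddle point carries a C9-N8 distance of 1.80 Å at the transition state. For this bond, the forecast of 1.82 Å for C9-N8 is 0.02 Å longer than the calculated value and counts as a hit.

How does charge sit on the two nitrogens? By bond order is meant the Wiberg bond order in the IAO basis, by charge the IAO charge, at B3LYP-D3(BJ)/def2-SVP. The departing nitrogen N4 carries -0.15 e on N4 at the reactant end of the path and then -0.25 e on N4 at the transition state. The receiving nitrogen N8 carries -0.32 e on N8 at the reactant end of the path and then -0.26 e on N8 at the transition state.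

How far have the bonds come at the saddle point? The two bonds at C9 show a C9-N8 bond order of 0.51 and a C9-N4 bond order of 0.46. Within the amidine unit the values are an N4-C3 bond order of 1.56 and a C3-N8 bond order of 1.33. C9-N8 has made 49% of its change in bond order, and C9-N4 has made 58% of its change in bond order. On average the two forming and breaking bonds stand at 53% of their change in bond order. On the overall shape, the blind forecast that the transition state would be central holds: the saddle point is central.

What remains is the energy. Here the level is ωB97M-V/def2-TZVP//B3LYP-D3(BJ)/def2-SVP in the gas phase, energies are told in free energy (harmonic, 1 atm) and a barrier is measured from the reactant at its lowest located minimum, save where something else is named. For the step as a whole, the calculation gives a reaction energy that comes to 2.6 kcal/mol between the reactant and the product, each at its lowest located minimum, in free energy (harmonic, 1 atm) at ωB97M-V/def2-TZVP//B3LYP-D3(BJ)/def2-SVP in the gas phase.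

How high is the climb to the saddle point? Keeping the structures of the saddle point and of the minima on both sides as B3LYP-D3(BJ)/def2-SVP gave them, the barrier in free energy (harmonic, 1 atm) above the reactant at its lowest located minimum in the gas phase is 37.9 kcal/mol at B3LYP-D3(BJ)/def2-SVP, 37.6 kcal/mol at B3LYP/6-31G(d), 37.3 kcal/mol at PBE0-D3(BJ)/def2-SVP, 38.8 kcal/mol at ωB97X-D/def2-SVP and 37.7 kcal/mol at ωB97M-V/def2-TZVP. The blind forecast of 30.0 kcal/mol for the barrier in free energy (harmonic, 1 atm) above the reactant at its lowest located minimum at ωB97M-V/def2-TZVP//B3LYP-D3(BJ)/def2-SVP in the gas phase lies 7.7 kcal/mol under the calculated value.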